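`O=[C:4]1[O:2][C@@H:7]2[CH:6]=[CH:5][C@@:3]1(F)[C:8](CO)=[CH:10]2>>O=[C:4]=[O:2].OC[c:8]1[c:3](F)[cH:5][cH:6][cH:7][cH:10]1`

`O=[C:4]1[O:2][C@@H:7]2[CH:6]=[CH:5][C@@:3]1(C(F)(F)F)[C:8](CO)=[CH:10]2>>O=[C:4]=[O:2].OC[c:8]1[c:3](C(F)(F)F)[cH:5][cH:6][cH:7][cH:10]1`

The pair shown is made of two reactions of a single class: from left to right as drawn, a retro-Diels-Alder loss of carbon dioxide from the bicyclic adduct of a 2-pyrone and an alkyne each time.

One group separates the two structures: the fluoro member has a fluorine atom on C3, and the trifluoromethyl member has a trifluoromethyl group, bound through its carbon, on that same atom. On the left-hand side of each reaction stands a single bicyclic molecule. C3 and C7 are its bridgeheads, and three bridges of two atoms join them: C4 and O2, a cyclic ester; C5 and C6, with a double bond; C8 and C10, with a second double bond and a hydroxymethyl group on C8. On the right-hand side stand two molecules: carbon dioxide, which holds C4 and O2, and a benzene ring made of C3, C5, C6, C7, C10 and C8, with the hydroxymethyl group on C8.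

In both members, C3-C4 and C7-O2 break. No two atoms that are unbonded on the left-hand side are bonded on the right-hand side. O2-C4 rises to a double bond. C3-C5, C3-C8, C6-C7 and C7-C10, drawn single on the left-hand side, gain double-bond character in the benzene ring, and C5-C6 and C8-C10, drawn double on the left-hand side, are bonds of that ring on the right-hand side.

On the left-hand side, the changed group sits directly on C3, an atom of the breaking bond C3-C4. On the right-hand side, it sits on C3 as a substituent of the benzene ring, between C5 and C8.

What is compared throughout is the electronic reaction energy at B3LYP-D3(BJ)/def2-SVP; the structures of reactants and products were optimised once, in the gas phase, and both media use them; which member has the lower, that is the more negative, reaction energy is said only for differences above 1.0 kcal/mol; right-hand side less left-hand side, taken between the separate, relaxed molecules of the two sides: that is either member's reaction energy.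

In the gas phase, -50.5 kcal/mol is computed as the reaction energy of the fluoro member, -49.0 kcal/mol as that of the trifluoromethyl member: a difference of 1.5 kcal/mol, and the fluoro member lies lower.

In a conductor-like polarizable continuum model of toluene the reaction energy of the fluoro member is -49.0 kcal/mol and that of the trifluoromethyl member -47.4 kcal/mol, so that the fluoro member lies 1.6 kcal/mol lower.

Subtracting the fluoro member's reaction energy from the trifluoromethyl member's gives the energy of a formal exchange: the trifluoromethyl member's reaction forwards, the fluoro member's backwards.

The step from the gas phase to the conductor-like model of toluene changes the reaction energy of the fluoro member by +1.5 kcal/mol and that of the trifluoromethyl member by +1.6 kcal/mol; the difference between the two changes by 0.1 kcal/mol, from +1.5 kcal/mol to +1.6 kcal/mol.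

From 245 reactions of this class 326 pairs were formed and counted: 0.1 kcal/mol is the median size of a difference's change, 1.6 kcal/mol that of a reaction energy's shift; in eight pairs out of ten the change is 0.3 kcal/mol or less; ranking is possible in the gas phase for 247 pairs: in the conductor-like model of toluene the ranking comes out the same in 239, opposite in none, too close to call in 8; this pair was itself counted.

For a pair of the class that was not counted, the difference in the gas phase serves as the estimate in the conductor-like model of toluene, to within 0.3 kcal/mol eight times out of ten; the lower member stays the lower in 239 of 247 pairs that can be ranked; single reaction energies are shifted at least twice as much, 1.6 kcal/mol against 0.1 kcal/mol in the median; agreement between the two settings is counted; the accuracy of the continuum model is a separate matter.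

Held against that rule, this pair's difference changes by 0.1 kcal/mol, within the rule's 0.3 kcal/mol; and the fluoro member keeps the lower reaction energy from the gas phase to the conductor-like model of toluene.

How often such an estimate holds was counted on some computed cases of the class; for further cases it may hold less often.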